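`CCC[C:8]1=[C:1](OC)[CH2:2][N:4]=[N:6][CH2:3]1`

C2-N4 and C3-N6 are the two bonds you have to break in this reaction: `CCC[C:8]1=[C:1](OC)[CH2:2][N:4]=[N:6][CH2:3]1>>CCC[C:8]([C:1](OC)=[CH2:2])=[CH2:3].[N:4]#[N:6]`. The step drawn here, read from left to right, is a retro-Diels-Alder loss of dinitrogen from a 3,6-dihydropyridazine to a diene.

What do you have on the left? A six-membered ring, and you can count it yourself: C1, C2, N4, N6, C3, C8. It holds two double bonds, C1-C8 and N4-N6. C2 and C3 are methylene carbons, and each links one end of the carbon-carbon double bond to one nitrogen. What sits on the carbons of that double bond? C1 carries a methoxy group through its oxygen, and C8 carries a propyl chain.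

And on the right? Two separate molecules, an open-chain diene and dinitrogen. Which bonds are new? No atom finds a new partner here: the new bonding lies between atoms that are already joined. C2-C1 rises to a double bond, and so does C8-C3. N4-N6 rises to a triple bond. C1-C8 drops to a single bond, and it is now the link between the two double bonds of the diene. Where are C2 and C3 now? They are its two terminal methylene carbons.

All energies are electronic energies in the gas phase; a reaction energy is the difference between the separate, relaxed molecules of the two sides; one set of geometries, optimised at B3LYP-D3(BJ)/def2-SVP, serves both levels. The reaction energy of this step is -38.0 kcal/mol at B3LYP/def2-SVP, -33.9 kcal/mol at B3LYP-D3(BJ)/def2-SVP; that is a shift of +4.1 kcal/mol. Within the class, over 345 counted steps, the median shift is +3.9 kcal/mol, with eight of ten between +3.3 kcal/mol and +5.6 kcal/mol; this step, one of those counted, lies inside that span. For a further step in this class, the reaction energy at B3LYP-D3(BJ)/def2-SVP is estimated as the one at B3LYP/def2-SVP plus 3.9 kcal/mol; the margin is 1.7 kcal/mol (how far the span above reaches from its median); the margin tells how well the one level can stand in for the other in this class, not how accurate either is. This step by the rule: -38.0 kcal/mol plus 3.9 kcal/mol comes to -34.1 kcal/mol; at B3LYP-D3(BJ)/def2-SVP the calculation gives -33.9 kcal/mol; 0.2 kcal/mol apart, inside the margin. On the same geometries the more reliable ωB97M-V/def2-TZVP gives this step a reaction energy of -39.6 kcal/mol.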